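A: Which bonds have to be made and broken in `C#[C:5][C:3](C)=O.[H]/N=[CH:9]\N>>[H]/N=[C:9](\N)[C:3](C)=O.C#[CH:5]`, and what barrier does that step have?

B: A carbon-carbon bond forms, a carbon-hydrogen bond forms, a carbon-carbon bond breaks and a carbon-hydrogen bond breaks: this step and the other members of its class, steps that start from two molecules, taken from a public data set and computed anew, share this pattern of bonds. The class takes in which changing bonds share an atom and leaves out all else in a structure; in size the members go up to 10 non-hydrogen atoms.

Here C3-C5 and C9-H9 break, while C3-C9 and C5-H9 form. The first partner, `C#[C:5][C:3](C)=O`, is a ketone. Its carbonyl carbon C3 carries the carbonyl oxygen, a methyl group and the alkyne carbon C5, and C3-C5 is the link between the ketone and the alkyne. C5 is joined by a triple bond to a terminal carbon that bears one hydrogen. As drawn, neither C3 nor C5 bears a hydrogen of its own. The second partner, `[H]/N=[CH:9]\N`, is formamidine. Its single carbon C9 carries H9, an amino group and a doubly bonded imine nitrogen with its own hydrogen, and H9 is the one hydrogen on C9. At the saddle point C3, C5, H9 and C9 form a ring of four atoms. Two molecules come out of the step. In `[H]/N=[C:9](\N)[C:3](C)=O`, C9 bears C3 with its methyl and carbonyl groups where H9 stood. In `C#[CH:5]`, which is acetylene, C5 bears the former H9 where C3 stood.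

On geometries from B3LYP-D3(BJ)/def2-SVP throughout: electronic energies in the gas phase, with barriers from the separated molecules. This step's barrier is 79.3 kcal/mol at B3LYP/def2-SVP and 73.7 kcal/mol at B3LYP-D3(BJ)/def2-SVP: it moves by -5.6 kcal/mol. Among the 86 steps of its class computed alike the median move is -5.7 kcal/mol; between -6.9 kcal/mol and -4.4 kcal/mol lie eight of ten: this step lies inside that span. Take the barrier at B3LYP/def2-SVP of a next step computed alike and add the median of its class; the barrier at B3LYP-D3(BJ)/def2-SVP should lie within 1.3 kcal/mol of that: eight of ten or more of the counted steps lay inside. This step's own barriers, 79.3 kcal/mol at B3LYP/def2-SVP and 73.7 kcal/mol at B3LYP-D3(BJ)/def2-SVP, differ by 5.6 kcal/mol; once the median is added the distance is 0.1 kcal/mol (the sum: 73.6 kcal/mol): within the allowance. This step is one of the 86 steps counted.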